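`O=C(c1ccc([N+](=O)[O-])cc1)[C@H]1C[C@@H:7]2[N:2]=[N:4][C@H:8]1[CH:5]=[N:1]2`

Bonds to be made and broken, by label, for this step: C8-N4, N2-C7, C8-C5, N4-N2, C7-N1 and N1-C5, in `O=C(c1ccc([N+](=O)[O-])cc1)[C@H]1C[C@@H:7]2[N:2]=[N:4][C@H:8]1[CH:5]=[N:1]2>>O=C(c1ccc([N+](=O)[O-])cc1)[C@H]1C[CH:7]=[N:1][CH:5]=[CH:8]1.[N:4]#[N:2]`. The step drawn here, read from left to right, is a retro-Diels-Alder loss of dinitrogen from the bicyclic adduct of an azine and an alkene.

Note to self on the reactant. It is bicyclic, with bridgeheads C7 and C8, each carrying one hydrogen, and three bridges of two atoms each span them. One bridge is the azo unit: N2 on C7, N4 on C8, with a double bond between N2 and N4. The second is the imine unit: N1 on C7, C5 on C8, with a double bond between C5 and N1 and one hydrogen on C5. N1 bears no hydrogen. The third bridge is saturated carbon: a methylene on C7, and on C8 a ring carbon that holds one hydrogen and the ketone. The ketone carbon is bonded to a benzene ring with a nitro group in the para position. This whole substituent stands one atom away from C8, and the ketone, the benzene ring and the nitro group have no bond among the six labelled ones.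

Now the changes. Two bonds break, C8-N4 and N2-C7. No bond forms between atoms that were unbonded; the other four labelled bonds are changes of order between atoms already bonded. N4-N2 rises to a triple bond. C7-N1 rises to a double bond, C8-C5 rises to a double bond, and N1-C5 drops to a single bond.

New in the products: free dinitrogen, and a single six-membered ring with N1 as its one nitrogen, where the chain C7, N1, C5, C8 runs double, single, double. C7, C5 and C8 each still bear one hydrogen, and the ketone-bearing carbon is the one stereocentre left as drawn.

B3LYP-D3(BJ)/def2-SVP for energies, geometries and harmonic frequencies alike, an ideal gas at 298.15 K and 1 atm; in this class one molecule passes through the saddle point, and barriers count from the reactant at its lowest located minimum. From electronic to Gibbs free energy a barrier adds three changes: zero-point energy, thermal enthalpy, and entropy times minus the temperature. 7.8 kcal/mol in electronic energy, 5.5 kcal/mol in free energy: a correction of -2.3 kcal/mol. By itself the entropy term is -0.6 kcal/mol: on one molecule's way to the saddle point, translation and nearly all rotation stay as they were. In the 214 reactions counted for this class the median correction is -2.2 kcal/mol, four in five from -2.4 kcal/mol to -1.9 kcal/mol; here it lies inside that range. Taking 2.2 kcal/mol off the electronic barrier of each of these reactions gave the one in free energy to within 0.3 kcal/mol in at least four cases in five: the margin to keep. Here: 5.6 kcal/mol with the median correction, 5.5 kcal/mol by the calculation: 0.1 kcal/mol apart, inside the margin.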